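In `CCC/[N:4]=[CH:2]/[N:3](C)[C:9](=O)CC>>CCC[N:4](/[CH:2]=[N:3]/C)[C:9](=O)CC`, the bond C9-N4 forms and the bond C9-N3 breaks. The acyl carbon C9, with its oxygen and its ethyl group, starts on N3, the nitrogen that carries the methyl group, and ends on N4, the nitrogen that carries the propyl group. The two nitrogens are linked through C2, which bears one hydrogen. C2-N4 drops to a single bond, and N3-C2 rises to a double bond. As drawn, from left to right, this step is a 1,3-shift of an acyl group between the two nitrogens of an amidine. Two questions are open. How high is the saddle point between these two structures, and what energy separates them? How far do those numbers differ from one level of theory to another while the structures stay in place?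

The saddle point and the minima on both sides were optimised at B3LYP-D3(BJ)/def2-SVP in the gas phase, and every other level below is a single point on those geometries. Unless something else is named, barriers are counted from the reactant at its lowest located minimum and given in electronic energy, in the gas phase, at B3LYP-D3(BJ)/def2-SVP. For this shift of the acyl group, the calculation finds a 39.0 kcal/mol barrier at B3LYP-D3(BJ)/def2-SVP in the gas phase, in electronic energy, above the reactant at its lowest located minimum. Beside it stands a -0.1 kcal/mol reaction energy at B3LYP-D3(BJ)/def2-SVP in the gas phase, in electronic energy, between the reactant and the product, each at its lowest located minimum.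

The first single point keeps the basis set and removes the dispersion term. The saddle point then comes out with a 40.6 kcal/mol barrier at B3LYP/def2-SVP//B3LYP-D3(BJ)/def2-SVP in the gas phase, in electronic energy, above the reactant at its lowest located minimum. The two ends of the path are separated by a 1.2 kcal/mol reaction energy at B3LYP/def2-SVP//B3LYP-D3(BJ)/def2-SVP in the gas phase, in electronic energy, between the reactant and the product, each at its lowest located minimum. At B3LYP-D3(BJ)/def2-SVP, in electronic energy, the D3(BJ) dispersion term lowers the barrier, counted from the reactant at its lowest located minimum, by 1.6 kcal/mol.

Next the dispersion term returns and the basis set changes. This single point yields a 39.8 kcal/mol barrier at B3LYP-D3(BJ)/def2-TZVP//B3LYP-D3(BJ)/def2-SVP in the gas phase, in electronic energy, above the reactant at its lowest located minimum. For the two minima it yields a 0.3 kcal/mol reaction energy at B3LYP-D3(BJ)/def2-TZVP//B3LYP-D3(BJ)/def2-SVP in the gas phase, in electronic energy, between the reactant and the product, each at its lowest located minimum. Going from B3LYP-D3(BJ)/def2-SVP to B3LYP-D3(BJ)/def2-TZVP//B3LYP-D3(BJ)/def2-SVP, in electronic energy in the gas phase, moves the barrier, counted from the reactant at its lowest located minimum, by 0.8 kcal/mol: the two values count as about the same.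

Then the basis set stays and another functional takes over. The acyl shift now has a 38.4 kcal/mol barrier at PBE0-D3(BJ)/def2-TZVP//B3LYP-D3(BJ)/def2-SVP in the gas phase, in electronic energy, above the reactant at its lowest located minimum. The two ends of the path stand apart by a 0.5 kcal/mol reaction energy at PBE0-D3(BJ)/def2-TZVP//B3LYP-D3(BJ)/def2-SVP in the gas phase, in electronic energy, between the reactant and the product, each at its lowest located minimum. Going from B3LYP-D3(BJ)/def2-SVP to PBE0-D3(BJ)/def2-TZVP//B3LYP-D3(BJ)/def2-SVP, in electronic energy in the gas phase, moves the barrier, counted from the reactant at its lowest located minimum, by 0.6 kcal/mol: the two values count as about the same.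

Two levels remain, which share a further basis set and each have a functional of their own. The first of them assigns the step a 41.2 kcal/mol barrier at M06-2X/6-311+G(d,p)//B3LYP-D3(BJ)/def2-SVP in the gas phase, in electronic energy, above the reactant at its lowest located minimum. Its counterpart for the two minima is a 0.1 kcal/mol reaction energy at M06-2X/6-311+G(d,p)//B3LYP-D3(BJ)/def2-SVP in the gas phase, in electronic energy, between the reactant and the product, each at its lowest located minimum. Going from B3LYP-D3(BJ)/def2-SVP to M06-2X/6-311+G(d,p)//B3LYP-D3(BJ)/def2-SVP, in electronic energy in the gas phase, raises the barrier, counted from the reactant at its lowest located minimum, by 2.2 kcal/mol. The second assigns the step a 39.2 kcal/mol barrier at ωB97X-D/6-311+G(d,p)//B3LYP-D3(BJ)/def2-SVP in the gas phase, in electronic energy, above the reactant at its lowest located minimum. Its counterpart for the two minima is a 0.2 kcal/mol reaction energy at ωB97X-D/6-311+G(d,p)//B3LYP-D3(BJ)/def2-SVP in the gas phase, in electronic energy, between the reactant and the product, each at its lowest located minimum. Going from B3LYP-D3(BJ)/def2-SVP to ωB97X-D/6-311+G(d,p)//B3LYP-D3(BJ)/def2-SVP, in electronic energy in the gas phase, moves the barrier, counted from the reactant at its lowest located minimum, by 0.2 kcal/mol: the two values count as about the same.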